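Take only what is drawn: `CC(=O)O[C:3]([CH-:6][N+:8]#[C:9]C)=[C:5](C)[CH3:4]>>CC(=O)O/[C:3](=[CH:6]/[N:8]=[CH:9]/C)[C:5](C)=[CH2:4]`. C3 carries the acetoxy group through its oxygen and is double-bonded to C5. C5 carries two methyl groups, and one of them, C4, holds the hydrogen H4. On the other side of C3 stands C6, with the formal negative charge. Its neighbour N8 has the formal positive charge and is triple-bonded to C9, which bears a methyl group of its own. As drawn, from left to right, this step is a [1,6] shift of hydrogen from a methyl group, cis to the dipole on the far carbon of the vinyl group, to the nitrile carbon of a C-vinyl nitrile ylide, giving a 2-azatriene.

In the drawing, H4-C9 forms and H4-C4 breaks. C4-C5 rises to a double bond, C3-C6 rises to a double bond, C5-C3 drops to a single bond, and N8-C9 drops to a double bond. None of that says what the change costs. How high is the saddle point between these two structures? From which minimum is that height counted? Does the height stay put when the level of theory changes on the same geometries? And what does a continuum around the molecule do to it?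

These questions need a convention, stated once: the level is ωB97M-V/def2-TZVP//B3LYP-D3(BJ)/def2-SVP in the gas phase, the energies are given in electronic energy and a barrier is counted from the reactant at its lowest located minimum, unless something else is named. For this step the calculation arrives at a barrier of 15.9 kcal/mol in electronic energy above the reactant at its lowest located minimum at ωB97M-V/def2-TZVP//B3LYP-D3(BJ)/def2-SVP in the gas phase.

Is the lowest minimum of the reactant also where the path begins? The end of the path gives a second starting point, and from it the same saddle point has a barrier of 13.8 kcal/mol in electronic energy above the minimum at the reactant end of the path at ωB97M-V/def2-TZVP//B3LYP-D3(BJ)/def2-SVP in the gas phase.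

Now the level, with the geometries held fixed: the barrier in electronic energy above the reactant at its lowest located minimum in the gas phase, always with the saddle point and the minima on both sides as optimised at B3LYP-D3(BJ)/def2-SVP, comes to 13.0 kcal/mol at B3LYP-D3(BJ)/def2-SVP, 14.5 kcal/mol at B3LYP-D3(BJ)/def2-TZVP, 15.2 kcal/mol at ωB97X-D/def2-TZVP and 15.9 kcal/mol at ωB97M-V/def2-TZVP. What does each change amount to against the level of the geometries themselves? Taking that level as the reference, going from B3LYP-D3(BJ)/def2-SVP to B3LYP-D3(BJ)/def2-TZVP//B3LYP-D3(BJ)/def2-SVP, in electronic energy in the gas phase, raises the barrier, counted from the reactant at its lowest located minimum, by 1.5 kcal/mol. With the same reference, going from B3LYP-D3(BJ)/def2-SVP to ωB97X-D/def2-TZVP//B3LYP-D3(BJ)/def2-SVP, in electronic energy in the gas phase, raises the barrier, counted from the reactant at its lowest located minimum, by 2.2 kcal/mol.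

That leaves the surroundings. For one solvent, at B3LYP-D3(BJ)/def2-SVP, in electronic energy, a conductor-like polarizable continuum model of acetonitrile in place of the gas phase raises the barrier, counted from the reactant at its lowest located minimum, by 1.5 kcal/mol. With the second model of that solvent, at B3LYP-D3(BJ)/def2-SVP, in electronic energy, the SMD (solvation model based on density) continuum model of acetonitrile in place of the gas phase raises the barrier, counted from the reactant at its lowest located minimum, by 2.3 kcal/mol. For the other solvent, at B3LYP-D3(BJ)/def2-SVP, in electronic energy, a conductor-like polarizable continuum model of toluene in place of the gas phase moves the barrier, counted from the reactant at its lowest located minimum, by 0.8 kcal/mol: the two values count as about the same. With the second model of that solvent, at B3LYP-D3(BJ)/def2-SVP, in electronic energy, the SMD (solvation model based on density) continuum model of toluene in place of the gas phase raises the barrier, counted from the reactant at its lowest located minimum, by 1.5 kcal/mol.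

And where does the step lead? The step has a reaction energy of -23.8 kcal/mol in electronic energy between the minima at the two ends of the path at ωB97M-V/def2-TZVP//B3LYP-D3(BJ)/def2-SVP in the gas phase. The calculation also gives a reaction energy of -17.6 kcal/mol in electronic energy between the minima at the two ends of the path at B3LYP-D3(BJ)/def2-SVP in the gas phase.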